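Question: which bonds change between the labelled atoms of this step, what barrier does it have in two kinds of calculation, and what does that say for a next step of its class? As drawn in `C[c:9]1[n:3][n:6][n:4](-c2ccc(-c3cccnc3)cc2)[n:8]1>>C[C:9]#[N+:8][N-:4]c1ccc(-c2cccnc2)cc1.[N:3]#[N:6]`, a methyl group sits on C9 and a benzene ring sits on N4; para to N4 that benzene ring carries a pyridine ring, joined through the carbon meta to the pyridine nitrogen. The step drawn here, read from left to right, is a loss of dinitrogen from a 2,5-disubstituted tetrazole to a nitrile imine. The reactant has a tetrazole ring of five atoms, one carbon and four nitrogens. Going round it, the atoms run C9, N3, N6, N4, N8 and back to C9. C9 is the ring carbon, bonded to N3 and N8 and bearing the methyl group. N4 is the substituted ring nitrogen, bonded to N6 and N8 and bearing the benzene ring. N3, N6 and N8 bear no substituent, and N8 is the one ring atom bonded to both C9 and N4. Two bonds of the ring break, C9-N3 and N4-N6, and they are the two ring bonds that hold the adjacent pair N3 and N6 to the rest of the ring. No bond forms between atoms that are apart in the reactant. C9-N8 and N6-N3 are ring bonds of the reactant that remain as bonds in the products, each drawn there as a triple bond. N3 and N6 leave as dinitrogen, and the five-membered ring is gone. What remains is the open chain of the nitrile imine `C[C:9]#[N+:8][N-:4]c1ccc(-c2cccnc2)cc1`: C9 bears the methyl group and its triple bond to N8, N8 bears a formal positive charge and a single bond to N4, and N4 bears a formal negative charge and the benzene ring. The benzene and pyridine rings stand unchanged on both sides. Both barriers are electronic energies in the gas phase, counted from the reactant at its lowest located minimum, on geometries from B3LYP-D3(BJ)/def2-SVP. At M06-2X/def2-TZVP this step's barrier is 45.1 kcal/mol, at ωB97M-V/def2-TZVP 46.5 kcal/mol: a move by +1.4 kcal/mol. The class's own record, 125 steps computed alike: a median move of +1.2 kcal/mol, eight of ten from +0.7 kcal/mol to +1.9 kcal/mol: this step lies inside that span. For a next step of this class computed alike: add the class's median to the barrier at M06-2X/def2-TZVP and allow for 0.7 kcal/mol: so near the sum came to the barrier at ωB97M-V/def2-TZVP in eight of ten or more of these steps. For this step too the sum came within the allowance: 46.3 kcal/mol, 0.2 kcal/mol from its barrier at ωB97M-V/def2-TZVP.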